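What can the structures alone tell, and what can they not? The forecaster could see the two molecules, the bonds that change, the level and the medium, and it could see no number of the calculation. Partner A is `[C-:4]#[O+:2]`, which bears O2 and C4, and partner B is `[H]/N=C1\C[CH2:7][C:1]1(C)[OH:8]`, which bears C1, C7, O8 and H8. Partner B holds a four-membered ring with an imine carbon in it. C1 carries the methyl group and O8, and it is joined to C7 in the ring.

The drawn structures fix the bookkeeping. Two bonds form and two break: C7-C4 forms, C4-H8 forms, C7-C1 breaks and O8-H8 breaks. The ring opens, C1-O8 rises to a double bond, C4-O2 drops from a triple to a double bond, and C4 ends up as an aldehyde carbon joined to C7. None of this tells how high the barrier stands, how long the two bonds to H8 are at the transition state, or how far the change has come there.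

The forecaster reasoned that a carbon-carbon bond would have to break with no metal or acid to assist, and that a proton would have to be delivered onto a carbon. It reasoned that an uncatalysed reorganization of this kind would demand a large concerted distortion. From that it guessed a figure for the barrier above the complex of the two partners. It thought the ring bond would be the hardest part to break. It expected the hydrogen transfer to come behind the buildup of charge at C4. It expected H8 to sit roughly midway and somewhat closer to O8 than to C4. It guessed a length for each of the two bonds to H8. The forecaster concluded that the transition state should be central.

The height of the barrier comes first, and for that the energies need a footing. What follows is electronic energy at ωB97M-V/def2-TZVP on geometries from B3LYP-D3(BJ)/def2-SVP in the gas phase wherever nothing else is named, with each barrier counted from the complex of the two partners. The step faces a 61.7 kcal/mol barrier in electronic energy above the complex of the two partners at ωB97M-V/def2-TZVP//B3LYP-D3(BJ)/def2-SVP in the gas phase. The blind forecast of 42.0 kcal/mol for the barrier in electronic energy above the complex of the two partners at ωB97M-V/def2-TZVP//B3LYP-D3(BJ)/def2-SVP in the gas phase was 19.7 kcal/mol too low.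

Which partner has to deform on the way to the transition state? The electronic distortion energy of partner A at B3LYP-D3(BJ)/def2-SVP in the gas phase, 0.5 kcal/mol, is smaller than that of partner B, 70.3 kcal/mol. Against that stands an electronic interaction energy of -21.7 kcal/mol between the two distorted partners at the transition state at B3LYP-D3(BJ)/def2-SVP in the gas phase. And what is the balance of the whole step? The calculation has a -15.8 kcal/mol reaction energy in electronic energy between the minima at the two ends of the path at ωB97M-V/def2-TZVP//B3LYP-D3(BJ)/def2-SVP in the gas phase. Is there an intermediate to look for between the two ends? In the calculation, the path runs in one stage.

That leaves the geometry at the saddle point, and H8 is the atom to watch, shared as it is between O8 and C4. The path opens with O8-H8 measuring 0.97 Å at the reactant end of the path, and the saddle point has O8-H8 measuring 1.10 Å at the transition state. The forecast of 1.20 Å for O8-H8 was 0.10 Å too long, which counts as a hit. On the other side of the hydrogen stands C4-H8 measuring 1.50 Å. The forecast of 1.35 Å for C4-H8 was 0.15 Å too short. The product end has C4-H8 measuring 1.12 Å at the product end of the path.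

What of the carbon skeleton? The ring enters with C7-C1 measuring 1.57 Å at the reactant end of the path and arrives at C7-C1 measuring 2.33 Å at the transition state. Toward partner A the saddle point has C7-C4 measuring 2.20 Å, and the path closes with C7-C4 measuring 1.52 Å at the product end of the path.

How far has each bond come at the transition state? That needs a measure. Charges are IAO charges and bond orders are Wiberg bond orders in the IAO basis, at B3LYP-D3(BJ)/def2-SVP. At the two carbon-oxygen bonds the saddle point has C1-O8 with a bond order of 1.30 at the transition state and C4-O2 with a bond order of 2.27. Has charge moved between the partners? Partner A has taken up 0.06 e of charge at the transition state, and partner B has given up 0.06 e of charge at the transition state. Inside partner B, the computed structures have C7 with a charge of -0.27 e at the reactant end of the path and C7 with a charge of -0.37 e at the transition state.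

Now the bonds to H8: C4-H8 stands at 36% of its change in bond order, and O8-H8 stands at 37% of its change in bond order. O8-H8 and C4-H8 are about equally far along at the transition state. For the two carbon-carbon bonds, C7-C4 stands at 39% of its change in bond order at the transition state, and C7-C1 stands at 60% of its change in bond order. At the transition state, C7-C1 is further along than C7-C4. The four forming and breaking bonds have made 43% of their change in bond order on average at the transition state. The blind forecast that the transition state would be central holds: the transition state is central.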